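The forecaster pictured an enol at first sight of the two structures: the molecule with the hydroxyl group should react through its carbon end. These are notes for later, so the labels come next. Partner A is `[NH:9]=[C:8]=O`, which bears C8 and N9, and partner B is `[CH2:1]=[N:6][OH:4]`, which bears C1, H4, O4 and N6. In partner B, C1 is a methylene end double-bonded to N6, N6 carries O4, and O4 carries H4. In partner A, C8 is double-bonded to N9 and to an oxygen. The drawn product has an amide at C8 and a nitroso group on N6, with C1 linking the two. Reading the drawing, C1-C8 forms, N9-H4 forms and O4-H4 breaks. C8-N9 drops to a single bond, C1-N6 drops to a single bond, and N6-O4 rises to a double bond. At the transition state the reacting atoms H4, O4, N6, C1, C8 and N9 form a ring of six atoms.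

The forecaster reasoned that C1 would act as the nucleophilic end of the carbon-nitrogen double bond. It reasoned that C8 should be a strong electrophile and that N9 should be a good proton acceptor. The forecaster argued that the two bond-forming events should support each other. Against that, it judged C1 a modest nucleophile next to a true enolate. It expected the tautomer change to the nitroso form to cost energy, and that cost should partly offset the gain from the carbon-carbon bond and the amide. The forecaster judged the barrier from that balance of gains and costs. For the geometry, C1-C8 was expected to sit clearly inside a van der Waals contact yet well beyond the final single bond. H4 should be in transit between O4 and N9, with O4-H4 already stretched. The forecaster concluded that a partly made carbon-carbon bond, a proton in transit and a reaction close to thermoneutral should put the transition state at the centre of the path.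

Now the calculation. It locates a saddle point with a single imaginary frequency of 1300i cm-1, and the path runs in one stage. Splitting up the motion, C1-C8 makes up 2% of the stretching of the three forming and breaking bonds in the imaginary mode, N9-H4 makes up 48% of the stretching of the three forming and breaking bonds in the imaginary mode and O4-H4 makes up 50% of the stretching of the three forming and breaking bonds in the imaginary mode.

Bond by bond now, starting with the new carbon-carbon link. The finished bond comes with a C1-C8 distance of 1.54 Å at the product end of the path. The saddle point itself has a C1-C8 distance of 2.08 Å at the transition state. On this distance, the forecast of 2.05 Å for C1-C8 is 0.03 Å shorter than the calculated value and counts as a hit. Then the hydrogen. Its old bond starts from an O4-H4 distance of 0.98 Å at the reactant end of the path, and the saddle point has an O4-H4 distance of 1.21 Å at the transition state. On the receiving side the path ends with an N9-H4 distance of 1.01 Å at the product end of the path. The counterpart at the saddle point is an N9-H4 distance of 1.27 Å at the transition state. The forecast of 1.35 Å for N9-H4 is 0.08 Å longer than the calculated value and counts as a hit.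

How far has each bond come? A definition is needed for that: by bond order is meant the Wiberg bond order in the IAO basis, by charge the IAO charge, at B3LYP-D3(BJ)/def2-SVP. The three bonds that form or break carry a bond order of 0.35 for C1-C8 at the transition state, a bond order of 0.45 for N9-H4 and a bond order of 0.43 for O4-H4. The remaining three carry a bond order of 1.57 for C8-N9, a bond order of 1.35 for N6-O4 and a bond order of 1.51 for C1-N6. Expressed as progress, C1-C8 has covered 38% of the way to its product bond order, N9-H4 has covered 52% of the way to its product bond order, and O4-H4 has covered 51% of the way to its product bond order. N9-H4 and O4-H4 are about equally far along at the transition state. The three forming and breaking bonds have made 47% of their change in bond order on average at the transition state. As for where the saddle point sits on the path, the blind forecast that the transition state would be central holds: the transition state is central.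

Turning to the frontier orbitals of the two partners, the gap from the HOMO of partner A to the LUMO of partner B at B3LYP-D3(BJ)/def2-SVP, 7.9 eV, and the gap from the HOMO of partner B to the LUMO of partner A at B3LYP-D3(BJ)/def2-SVP, 7.7 eV, are about the same. Before any energy, the ground rule: barriers are counted from the complex of the two partners; unless something else is named they are given in electronic energy, in the gas phase, at M06-2X/def2-TZVP//B3LYP-D3(BJ)/def2-SVP. What does bending the partners cost? Here the electronic distortion energy of partner A at B3LYP-D3(BJ)/def2-SVP in the gas phase, 23.7 kcal/mol, is smaller than that of partner B, 38.4 kcal/mol. Against that stands an electronic interaction energy of -35.5 kcal/mol between the two distorted partners at the transition state at B3LYP-D3(BJ)/def2-SVP in the gas phase. How high is the climb? With the saddle point and the minima on both sides kept as optimised at B3LYP-D3(BJ)/def2-SVP, the barrier in electronic energy above the complex of the two partners in the gas phase comes to 29.6 kcal/mol at B3LYP-D3(BJ)/def2-SVP, 35.7 kcal/mol at ωB97M-V/def2-TZVP and 35.5 kcal/mol at M06-2X/def2-TZVP. The blind forecast of 28.0 kcal/mol for the barrier in electronic energy above the complex of the two partners at M06-2X/def2-TZVP//B3LYP-D3(BJ)/def2-SVP in the gas phase lies 7.5 kcal/mol under the calculated value.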